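The forecaster's first thought went to the two molecules side by side, an amine borane and an imine. The reaction as drawn is `[BH3-:5][NH3+:8].C[C:3](C)=[N:6]CC#N>>[BH2:5][NH2:8].C[CH:3](C)[NH:6]CC#N`. As drawn, from left to right, this step is a transfer of two hydrogens from an amine borane to an imine. Partner A is `[BH3-:5][NH3+:8]`, which bears H5, B5, H8 and N8, and partner B is `C[C:3](C)=[N:6]CC#N`, which bears C3 and N6. In partner A, H5 stands on B5 and H8 stands on N8, with a formal negative charge on boron and a formal positive charge on nitrogen. In partner B, C3 carries two methyl groups and a double bond to N6, and N6 carries the cyanomethyl group. As drawn, H8-N6 and H5-C3 form, H8-N8 and B5-H5 break, and C3-N6 drops to a single bond. B5 and N8 stay joined, and the cyano group at the end of the side chain is drawn alike on both sides. On the right of the arrow stand `BN` and `CC(C)NCC#N`.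

The forecaster reasoned that H5 would travel as a hydride to the electrophilic carbon C3 and that H8 would travel as a proton to N6. The two methyl groups on C3 were expected to be mildly electron releasing and to disfavour hydride attack slightly. The forecaster thought the cyanomethyl group would pull density from the imine and make C3 more electrophilic. It also reasoned that the same group would make N6 a weaker base and slow the proton transfer. The forecaster judged that on balance the barrier should lie somewhat below that of an unactivated dialkyl ketimine.

The forecaster expected the transfer of H5 to lead, because the B5-H5 bond would be the softer and more hydridic one and C3 would be the activated site. It reasoned that B5-H5 would be stretched considerably at the transition state. The transfer of H8 was expected to lag, since H8-N8 should be a strong bond and N6 a poor base. It inferred that H8-N8 would be elongated only modestly. The forecaster concluded that a transition state with one transfer well advanced and the other barely begun would be central overall.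

The calculation takes up the same questions in turn. Energies are given in electronic energy at ωB97M-V/def2-TZVP//B3LYP-D3(BJ)/def2-SVP in the gas phase and a barrier is counted from the separated molecules, unless something else is named. A preliminary energy comes with a 2.9 kcal/mol barrier at B3LYP-D3(BJ)/def2-SVP in the gas phase, in electronic energy, above the separated molecules. The reference figure of this discussion is an 11.1 kcal/mol barrier at ωB97M-V/def2-TZVP//B3LYP-D3(BJ)/def2-SVP in the gas phase, in electronic energy, above the separated molecules. The blind forecast of 20.0 kcal/mol for the barrier in electronic energy above the separated molecules at ωB97M-V/def2-TZVP//B3LYP-D3(BJ)/def2-SVP in the gas phase turned out 8.9 kcal/mol too high.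

Reaching the saddle point asks something of each molecule: the electronic distortion energy of partner A at B3LYP-D3(BJ)/def2-SVP in the gas phase, 25.8 kcal/mol, is larger than that of partner B, 13.8 kcal/mol. Between the two the calculation places an electronic interaction energy of -36.8 kcal/mol between the two distorted partners at the transition state at B3LYP-D3(BJ)/def2-SVP in the gas phase. Over the full step there is a reaction energy of -28.5 kcal/mol at ωB97M-V/def2-TZVP//B3LYP-D3(BJ)/def2-SVP in the gas phase, in electronic energy, between the separate, relaxed molecules of the two sides.

Attention turns to the geometry. For the bond being broken at N8, the path has H8-N8 measuring 1.04 Å at the reactant end of the path and H8-N8 measuring 1.21 Å at the transition state. The forecast of 1.18 Å for H8-N8 turned out 0.03 Å too short, which counts as a hit. At boron, the optimised structures have B5-H5 measuring 1.23 Å at the reactant end of the path and B5-H5 measuring 1.36 Å at the transition state. The forecast of 1.40 Å for B5-H5 turned out 0.04 Å too long, which counts as a hit. The bonds that form appear as H8-N6 measuring 1.39 Å and H5-C3 measuring 1.46 Å. The computed product geometry has H8-N6 measuring 1.02 Å at the product end of the path and H5-C3 measuring 1.11 Å.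

The bond orders are of Wiberg's kind, in the IAO basis and the charges are IAO charges, at B3LYP-D3(BJ)/def2-SVP. On that measure, the bond order of H8-N6 at the transition state, 0.37, and that of H5-C3, 0.37, are about the same, and the bond order of H8-N8 at the transition state, 0.54, and that of B5-H5, 0.56, are about the same. The forecast that the transfer of H5 would lead, with that of H8 barely begun, does not hold on this measure. The heavy-atom frame shows C3-N6 with a bond order of 1.36 at the transition state and B5-N8 with a bond order of 0.93. Partner A has given up 0.14 e of charge at the transition state, and partner B has taken up 0.14 e of charge at the transition state. Along the path the bonds change in one stage. As for progress, on average the four forming and breaking bonds stand at 39% of their change in bond order at the transition state, with a synchronicity of 0.95 at the transition state. The blind forecast that the transition state would be central does not hold: this is an early transition state.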